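`C[Si](C)(C)[C@H:4]1[CH:3]=[CH:8][O:2]1>>C[Si](C)(C)/[CH:4]=[CH:3]\[CH:8]=[O:2]`

`c1cncc([C@H:4]2[CH:3]=[CH:8][O:2]2)c1>>c1cncc(/[CH:4]=[CH:3]\[CH:8]=[O:2])c1`

One class holds both reactions shown: taken from left to right as drawn, either one is a four-electron ring opening of a 2H-oxete.

Same in both reactions: the four labelled atoms O2, C4, C3 and C8, and everything that happens to their bonds, so I only need to write that down once. Left-hand side, for the trimethylsilyl member and the 3-pyridyl member alike: a four-membered ring of those atoms, with oxygen O2 bonded to C4 and C8, and a carbon-carbon double bond between C3 and C8. Right-hand side: an open chain ending in an aldehyde, with C8 as the aldehyde carbon, and the ring is gone. The bond changes: O2-C4 breaks. C3-C4 rises to a double bond. O2-C8 rises to a double bond. C8-C3 drops to a single bond. Now the one group that is swapped. The trimethylsilyl member has a trimethylsilyl group, attached through its silicon; the 3-pyridyl member has a 3-pyridyl group, a six-membered ring with one nitrogen, attached through a ring carbon. On the left-hand side this group sits directly on C4, the ring carbon at one end of O2-C4. On the right-hand side it sits on that same C4, now one end of the C3-C4 double bond, with C8 and O2 further along the chain.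

Neither the kind of energy nor the medium changes: each number is an electronic reaction energy in the gas phase; right-hand side less left-hand side, taken between the reactant and the product, each at its lowest located minimum: that is either member's reaction energy; reaction energies are ranked with their signs, the more negative being the lower, and not ranked at 1.0 kcal/mol or less apart; the same structures, those optimised at B3LYP-D3(BJ)/def2-SVP, are used at both levels.

At B3LYP/def2-SVP the reaction energy of the trimethylsilyl member is -29.3 kcal/mol and that of the 3-pyridyl member -30.7 kcal/mol: the 3-pyridyl member is lower in reaction energy by 1.4 kcal/mol.

At B3LYP-D3(BJ)/def2-SVP the trimethylsilyl member shows a reaction energy of -30.0 kcal/mol, the 3-pyridyl member one of -31.0 kcal/mol; with a difference of 1.0 kcal/mol no lower member is named.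

The difference, the 3-pyridyl member's reaction energy less the trimethylsilyl member's, is itself a reaction energy: that of a formal exchange, the 3-pyridyl member's reaction run forwards and the trimethylsilyl member's run backwards.

Putting B3LYP-D3(BJ)/def2-SVP in place of B3LYP/def2-SVP shifts the trimethylsilyl member's reaction energy by -0.7 kcal/mol and the 3-pyridyl member's by -0.3 kcal/mol; that takes the difference from -1.4 kcal/mol to -1.0 kcal/mol: a change of 0.4 kcal/mol.

For 368 pairs from 264 reactions of the class, this change of level shifts a reaction energy by 0.6 kcal/mol and the difference within a pair by 0.3 kcal/mol, median sizes; in eight pairs out of ten the difference changes by at most 0.6 kcal/mol; ranking is possible at B3LYP/def2-SVP for 310 pairs: at B3LYP-D3(BJ)/def2-SVP the ranking comes out the same in 297, opposite in none, too close to call in 13; that count includes this pair.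

For a pair of the class that was not counted, carry the difference at B3LYP/def2-SVP over unchanged; eight times out of ten the difference at B3LYP-D3(BJ)/def2-SVP lies within 0.6 kcal/mol of that; in 297 of the 310 ranked pairs the lower member stays the same; the 0.3 kcal/mol of a difference compares with 0.6 kcal/mol for a reaction energy on its own: at least double; the 0.6 kcal/mol reflects how the differences scatter, not how accurate either level is.

Held against that rule, this pair's difference changes by 0.4 kcal/mol, within the rule's 0.6 kcal/mol; the 3-pyridyl member lies lower at B3LYP/def2-SVP, while at B3LYP-D3(BJ)/def2-SVP no lower member can be named.

How often such an estimate holds was counted on some computed cases of the class; for further cases it may hold less often.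

With the geometries unchanged, a better level, ωB97M-V/def2-TZVP, gives reaction energies of -25.4 kcal/mol for the trimethylsilyl member and -22.9 kcal/mol for the 3-pyridyl member. By those values the trimethylsilyl member has the lower reaction energy.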